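Which bonds have to be made here, which have to be broken, and between which labelled atoms? Read them off the drawing: `C[C:6]#[N+:2][S-:8].CN(c1ccccc1)[C:1]#[N:4]>>CN(c1ccccc1)[c:1]1[s:8][n:2][c:6](C)[n:4]1`. As drawn, from left to right, this step is a 1,3-dipolar cycloaddition of a nitrile sulfide to a nitrile. Start with the left side. You have a nitrile sulfide, `C[C:6]#[N+:2][S-:8]`: C6 carries a methyl group and is triple-bonded to N2, and N2 holds S8, with the formal plus on N2 and the formal minus on S8. Its partner, `CN([C:1]#[N:4])c1ccccc1`, is a nitrile: N4 is triple-bonded to C1, and C1 carries an amine nitrogen bearing a methyl group and a phenyl ring. And the right side? The product, `C[c:6]1[n:2][s:8][c:1](N(C)c2ccccc2)[n:4]1`, is a thiadiazole, a five-membered ring with one sulfur and two nitrogens, and it carries no formal charge. What is new? C6-N4 forms and S8-C1 forms: C6 and S8, the two ends of the nitrile sulfide, each bind one end of the nitrile. What is gone? No atom leaves its partner. C6-N2 and N4-C1 are drawn triple on the left and stand as ring bonds on the right. In the ring, the methyl group sits on C6, between N2 and N4, and the amine nitrogen sits on C1, between S8 and N4. A reaction energy is the difference between the separate, relaxed molecules of the two sides; all energies are electronic energies in the gas phase; the two levels differ in how the energy is computed, not in the structures: the geometries are those of B3LYP-D3(BJ)/def2-SVP. From B3LYP-D3(BJ)/def2-SVP to B3LYP-D3(BJ)/def2-TZVP this step's reaction energy goes from -58.1 kcal/mol to -54.6 kcal/mol: the reaction energy shifts by +3.5 kcal/mol. Over 61 counted steps of this class, the shift has its median at +3.3 kcal/mol; +2.6 kcal/mol to +4.0 kcal/mol holds eight of ten; among those counted, this step lies inside that span. On a further step of the class, add 3.3 kcal/mol to the value at B3LYP-D3(BJ)/def2-SVP, and the result estimates that step's reaction energy at B3LYP-D3(BJ)/def2-TZVP; 0.7 kcal/mol is the margin (how far that span reaches from its median); such a margin covers the move from one level to the other and says nothing of the error left at the second. For this step the rule yields -58.1 kcal/mol plus 3.3 kcal/mol, that is -54.8 kcal/mol; the calculation at B3LYP-D3(BJ)/def2-TZVP has -54.6 kcal/mol; the difference, 0.2 kcal/mol, is inside the margin.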